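The forecaster thought at once of a dipole adding across a plain alkene. Look at what is drawn: partner A is `[CH2:8]=[N+:1]=[N-:5]`, which bears N1, N5 and C8, and partner B is `[CH2:9]=[CH:4]CN1C(=O)C=CC1=O`, which bears C4 and C9. The whole change reads `[CH2:8]=[N+:1]=[N-:5].O=C1C=CC(=O)N1C[CH:4]=[CH2:9]>>O=C1C=CC(=O)N1C[C@H:4]1[CH2:8][N:1]=[N:5][CH2:9]1`. The C8-C4 bond forms and the N5-C9 bond forms, so a ring of five atoms closes in the product `O=C1C=CC(=O)N1C[CH:4]1[CH2:8][N:1]=[N:5][CH2:9]1`. The imide ring with its two carbonyl groups hangs one methylene group away from C4 and takes no part in the bond changes as drawn.

The forecaster reasoned that the carbonyl groups were too remote to conjugate with the allyl double bond, and that the alkene would behave as a plain monosubstituted olefin. It reasoned that the carbon end of the dipole would rather go to the unsubstituted alkene carbon, and that the orientation given here should cost something extra. The barrier was therefore expected to lie a bit above what the forecaster thought usual for additions of this dipole to plain alkenes. Both new bonds were expected to be long at the saddle point, with the carbon-carbon contact guessed to be the longer of the two. The forecaster argued that the heat release should be great and the reshaping of the reactants small, and that the transition state should therefore come early.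

Now to the computed structure. The reacting atoms form a ring of five atoms at the saddle point, and the mode that carries the system over it shows a single imaginary frequency of 471i cm-1. The optimised geometry has a C8-C4 distance of 2.21 Å at the transition state. The forecast of 2.32 Å for C8-C4 is 0.11 Å longer than the calculated value and counts as a hit. The other new contact comes out as an N5-C9 distance of 2.28 Å. On that nitrogen-carbon contact, the forecast of 2.22 Å for N5-C9 is 0.06 Å shorter than the calculated value and counts as a hit. The guess that the carbon-carbon contact would be the longer of the two does not hold, however: it is the shorter. For scale, the finished ring holds a C8-C4 distance of 1.54 Å at the product end of the path and an N5-C9 distance of 1.49 Å.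

How far have the bonds come by then? A word on terms: by bond order is meant the Wiberg bond order in the IAO basis, by charge the IAO charge, at B3LYP-D3(BJ)/def2-SVP. In the calculation C8-C4 has made 37% of its change in bond order at the transition state, and N5-C9 has made 31% of its change in bond order. On average the two forming bonds stand at 34% of their change in bond order. As for the place of the saddle point on the path, the blind forecast that the transition state would be early holds: the saddle point is early.

What does it cost to get there? The convention is this: barriers are counted from the separated molecules; unless something else is named they are given in electronic energy, in the gas phase, at ωB97M-V/def2-TZVP//B3LYP-D3(BJ)/def2-SVP. Splitting the climb into its parts, the 19.2 kcal/mol of electronic energy to distort partner A, the 8.3 kcal/mol of electronic energy to distort partner B and the electronic interaction energy of -17.1 kcal/mol between them add up to the barrier of 10.4 kcal/mol in electronic energy above the separated molecules at B3LYP-D3(BJ)/def2-SVP in the gas phase. The ring closure ends with a reaction energy in electronic energy between the separate, relaxed molecules of the two sides at ωB97M-V/def2-TZVP//B3LYP-D3(BJ)/def2-SVP in the gas phase that comes to -41.0 kcal/mol. The climb itself comes out as a 15.0 kcal/mol barrier in electronic energy above the separated molecules at ωB97M-V/def2-TZVP//B3LYP-D3(BJ)/def2-SVP in the gas phase. The blind forecast of 18.0 kcal/mol for the barrier in electronic energy above the separated molecules at ωB97M-V/def2-TZVP//B3LYP-D3(BJ)/def2-SVP in the gas phase lies 3.0 kcal/mol over the calculated value.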